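Exam question: what happens to the bonds in `C[C:1]#[N+:4][O-:2].O=C1C=CC(=O)[CH:7]=[C:6]1Cl>>C[C:1]1=[N:4][O:2][C@H:7]2C(=O)C=CC(=O)[C@@:6]12Cl`, and how high is the barrier of this one saddle point across the energy calculations made on it?

The bonds change in a ring of five atoms at the saddle point: C1, N4, O2, C7 and C6. Three of these atoms come from the nitrile oxide. C1 carries the methyl group and is triply bonded to N4, N4 bears the formal positive charge, and O2, singly bonded to N4, bears the formal negative charge. The other two atoms come from the chloroquinone, a six-membered ring with two carbonyl groups opposite each other. C6 bears the chlorine, C7 bears a hydrogen, and each of the two is joined to one of the carbonyl carbons. The second ring double bond lies between two unlabelled carbons and stands unchanged in the product.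

The three-atom unit has C1 and O2 as its ends, and the two-atom unit has C6 and C7. C1-C6 forms. O2-C7 forms. The drawn product thus pairs the carbon end of the nitrile oxide with the chlorine-bearing carbon, and its oxygen end with the hydrogen-bearing carbon. C1-N4 drops to a double bond. C6-C7 drops to a single bond. N4-O2 is drawn as a single line on both sides of the arrow, and the product bears no formal charges. All of these changes belong to the same step.

The product has a five-membered ring of C1, N4, O2, C7 and C6, fused to the six-membered ring at C6 and C7. C6 now carries the chlorine, C1, C7 and a carbonyl carbon; C7 carries the hydrogen, O2, C6 and the other carbonyl carbon. Both are drawn as stereocentres.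

Each number in a solvent rests on single points at the gas-phase geometries, in electronic energy at B3LYP-D3(BJ)/def2-SVP, and is set against the gas phase; the barrier is counted from the complex of the two partners; up to 0.5 kcal/mol counts as about the same. The calculation gives this step a barrier of 17.3 kcal/mol in the gas phase. With the conductor-like model, acetonitrile lowers the barrier by 0.1 kcal/mol; toluene lowers it by 0.1 kcal/mol: both count as about the same as in the gas phase. With SMD, acetonitrile raises the barrier by 0.2 kcal/mol; toluene raises it by 0.6 kcal/mol: the first counts as about the same as in the gas phase. Between the conductor-like model and SMD the barrier differs most for toluene: by 0.7 kcal/mol, SMD's being the higher. Charges are IAO charges. The labelled atoms are C1, N4 and O2 of the nitrile oxide and C6 and C7 of the chloroquinone as drawn; at them C1-C6 and O2-C7 form, C1-N4 drops to a double bond, C6-C7 drops to a single bond, and N4-O2 is drawn single on both sides. At the transition state the labelled atoms bear 0.13 e less charge, signs aside, than at the reactant end of the path. Of every 100 steps computed alike whose labelled atoms bear over 0.10 e less charge, signs aside, at the transition state, acetonitrile in the conductor-like model lowers the barrier in 30, leaves it about the same in 35 and raises it in 35: this step is one of the 35 with about the same barrier; in SMD acetonitrile leaves this step's barrier about the same.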